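Student: For this step, `C1CN[CH:4][C@H]2[C@@H]1C[C@@H](CCc1nnn[nH]1)CC2.[CH:1](=[CH2:3])C#N>>C1[C@@H](C[C@H]2[C@H]([C@H:4](NCC2)[CH2:3][CH:1]C#N)C1)CCc1[nH]nnn1`, what has to change, and how high is the barrier?

Tutor: C4-C3 has to form, and no bond has to break in the drawing. C3-C1, the double bond of the acrylonitrile, becomes single. As drawn, the step is an addition of a carbon radical to an alkene bearing an acceptor group.

Now look at the groups around these atoms. In the substrate, C4 is a ring carbon with one hydrogen, and it carries the unpaired electron. It is bonded to the ring nitrogen and to a ring-fusion carbon. The substrate has two fused six-membered rings, and a two-carbon chain on one of them ends in a ring of one carbon and four nitrogens. In the acrylonitrile, C3 is the methylene end and C1 bears the cyano group. In the product as drawn, the unpaired electron stands on C1, next to that cyano group.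

That leaves two questions about geometry. How long is C4-C3 at the saddle? And how far does C3-C1 there lie from its lengths on the two sides? The transition state has a C4-C3 length of 2.24 Å at the saddle point and a C3-C1 distance of 1.38 Å in the transition state. The pictures on either side have a C3-C1 separation of 1.33 Å at the start of the path and a C3-C1 distance of 1.49 Å at the end of the path. The product picture also has C4-C3 of length 1.56 Å at the product end of the path.

How high is the barrier, then? Now to the energies: the zero is the complex of the two partners, in gas-phase electronic energy. Both geometries and energies are those of OrbMol v2, which is a neural network potential. For this step the calculation puts the climb at a barrier of 4.2 kcal/mol. And how do the two sides of the step stand against each other? The answer is a -12.5 kcal/mol reaction energy between the path's two minima. The start is one located arrangement of the partners, in one conformer, which need not be the lowest. The potential stands in for ωB97M-V/def2-TZVPD.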